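How far apart do the two reacting carbons stand at the transition state?

Let us put the structures on the board: `c1c(S(=O)(N([CH:9]C)Cc2c(c(C)ccc2)[N+](=O)[O-])=O)ccc(OC)c1.[CH:5](=[CH2:8])C#N>>N#C[CH:5][CH2:8][C@H:9](N(S(=O)(=O)c1ccc(cc1)OC)Cc1cccc(c1[N+]([O-])=O)C)C`

The step is an attack of a carbon radical on an alkene with an acceptor group.

We begin with the substrate. C9 carries a hydrogen, a methyl group and the sulfonamide nitrogen. That nitrogen also bears the sulfonyl group, with its methoxy-substituted ring, and a benzyl group whose ring holds a nitro group and a methyl group. In the acrylonitrile, C8 is the methylene end of the alkene, and C5 carries the cyano group and one hydrogen.

Now we compare the two sides of the drawing. One new bond forms, C9-C8, and it joins the radical carbon of the substrate to the methylene end. C8-C5 falls to a single bond. In the product the radical centre sits on C5, beside the cyano group.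

Two questions open up. How long is C9-C8 at the saddle point? And how much of its double-bond length has C8-C5 left there?

The saddle point has C9-C8 measuring 2.32 Å in the transition state, alongside C8-C5 measuring 1.36 Å at the transition state. For the reactant we read C8-C5 measuring 1.33 Å in the path's first minimum. In the product we read C8-C5 measuring 1.49 Å at the path's end and C9-C8 measuring 1.55 Å at the end of the path.

Next we turn to the energies. The zero is the two partners' complex, with gas-phase electronic energy. OrbMol v2 (a neural network potential) supplied both geometries and energies.

How high is the barrier? The calculation puts it at a barrier of 5.3 kcal/mol. And what does the step deliver overall? For the whole step we have a reaction energy of -22.8 kcal/mol, from the first minimum to the last. The barrier counts from one conformer and arrangement of the partners, and a lower one may exist. The potential was built to copy ωB97M-V/def2-TZVPD.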